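We have two open-chain molecules on the board, each with one carbon-nitrogen double bond: an oxime bearing a methyl group, and an amidine-like chain whose doubly bonded nitrogen carries an amino group. The reaction is `C/[CH:8]=[N:3]\O.N/[N:2]=[CH:9]/N>>C[CH:8]1[N:3](O)[CH:9](N)[N:2]1N`. The product is a saturated ring of two carbons and two nitrogens in alternation. The new bonds are C8-N2 and N3-C9.

At the reactant end of the path the two partners lie side by side in one complex.

In e, and in the order reactant end of the path, transition state, product end, the labelled atoms bear these IAO charges, at B3LYP-D3(BJ)/def2-SVP: C8 0.01, 0.10, 0.08; N3 -0.12, -0.48, -0.16; C9 0.09, 0.22, 0.20; N2 -0.26, -0.12, -0.19.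

N3 is the oxime nitrogen, with the hydroxyl group on it and the methyl-bearing carbon next to it, and of the three places it is at the transition state that N3 is most negative: by 0.36 e against the reactant end of the path, by 0.32 e against the product end. N2 and C9 are the two ends of the double bond in the other partner, the nitrogen holding its amino group and the carbon holding the other amino group; among the labelled atoms N2 and C9 have become more positive on the way to the transition state, by 0.14 e and 0.13 e, more than any other.

Again reactant end, transition state, product end of the path: the Wiberg orders (IAO basis, at B3LYP-D3(BJ)/def2-SVP) of the bonds that change: C8-N2 0.00, 0.84, 0.96; N3-C9 0.00, 0.23, 0.91; C8-N3 1.88, 1.10, 0.95; C9-N2 1.77, 1.30, 0.96.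

C8-N2 joins the oxime carbon to the amino-substituted nitrogen, N3-C9 joins the oxime nitrogen to the amino-substituted carbon, and of the bonds that form or break, C8-N2, which forms, has come furthest at the transition state, 87% of its change in bond order, and N3-C9, which forms, least, 25%. The reacting atoms make a ring of four atoms at the transition state. The transition state has a single imaginary frequency of 593i cm-1; of the stretching of the two forming bonds in that mode N3-C9 makes up the largest share, 78%.

The Wiberg orders of an atom's own changing bonds, summed at the reactant end of the path, then at the transition state, then at the product end: N3 (N3-C9 and C8-N3): 1.88, 1.33, 1.86, with its lowest value at the transition state; N2 (C8-N2 and C9-N2): 1.77, 2.14, 1.92, with its highest value at the transition state; C9 (N3-C9 and C9-N2): 1.77, 1.53, 1.87, with its lowest value at the transition state.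

Where a labelled atom with two or more changing bonds is more negative at the transition state than at either end of the path, the sum of these bonds' orders is lowest at the transition state, by 0.10 or more against both ends, in 95 of every 100 such atoms in the steps computed for this set as this one was, neither lowest nor highest by that much in 5, and highest in 0; N3 belongs to the 95 with the lowest sum at the transition state.

For this ring closure between the oxime and its partner the calculation gives a 48.9 kcal/mol barrier in electronic energy above the separated molecules at ωB97M-V/def2-TZVP//B3LYP-D3(BJ)/def2-SVP in the gas phase.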